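`O=C(NC1CCN(C2CCCCC2)CC1)c1ccc(C(F)(F)F)c[c:4]1[I:3].[Cu:1]<-1([N:2]2C(=O)CCC2)<-[n]2ccccc2-c2cccc[n]21`

Start with what the step leaves alone: the trifluoromethyl group on the aryl ring, the amide on that same ring with the saturated rings it carries, the chelating ligand with its pair of pyridine rings, and the Cu1-N2 bond. All of these appear on both sides of the drawing, and none of them takes part in the bond changes. Here is the step: `O=C(NC1CCN(C2CCCCC2)CC1)c1ccc(C(F)(F)F)c[c:4]1[I:3].[Cu:1]<-1([N:2]2C(=O)CCC2)<-[n]2ccccc2-c2cccc[n]21>>[Cu:1]<-1(<-[n]2c(cccc2)-c2cccc[n]12)([N:2]1CCCC1=O)([c:4]1c(ccc(C(F)(F)F)c1)C(NC1CCN(C2CCCCC2)CC1)=O)[I:3]`

The origin of both energies and geometries is a neural network potential named OrbMol v2.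

Read the metal first. The ligands on Cu1 at the start include bipyridine and a deprotonated pyrrolidinone. N2 is the ring nitrogen bonded to the carbonyl carbon of the lactam, and it carries the copper in place of a hydrogen. Now the aryl partner: C4 is a ring carbon, it carries I3, and it is bonded to the ring carbon that holds the amide. In the drawing Cu1-C4 and Cu1-I3 form, and C4-I3 breaks. The amide and the trifluoromethyl group stay on the ring throughout, and the aryl ring ends up on the copper through C4.

What happens here is the cleavage of an aryl-halogen bond at a neutral copper complex, an oxidative addition.

The drawing leaves some questions open. Are the two drawn molecules one unit or two separate partners? The two molecules form one complex at the start. Does the iodine already sit on the copper at that stage? The aryl halide is not yet bound to Cu1 at the start, and its approach is part of the climb. Which spin state applies? All three points were computed with paired spins, as a singlet. Does the chelate keep a firm grip through both nitrogens to the end? Cu1 holds one nitrogen of the chelating ligand only loosely at the end.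

Now the shape, beginning with the bond that breaks. C4-I3 moves from 2.09 Å through 2.39 Å at the top of the barrier to 3.07 Å. Next come the two new bonds on the copper. Cu1-C4 is 2.09 Å at the top of the barrier and 1.90 Å in the final form, and Cu1-I3 goes from 2.56 Å at the top of the barrier to 2.52 Å in the final form. The old bond to the lactam nitrogen is worth a look too. Cu1-N2 is 1.97 Å at the top of the barrier and 1.89 Å in the final form. Then the angles at the metal. At the top of the barrier the angle C4-Cu1-I3 is 61°, in the final form 87°, and the angle N2-Cu1-C4 runs from 88° at the top of the barrier to 83° in the final form.

On to the energies. OrbMol v2 was fitted to ωB97M-V/def2-TZVPD, and a small network taught at this level on like steps corrected its electronic energies. The electronic energies hold no zero-point energy. Gas-phase electronic energy is meant, counted from the first minimum. The step takes a climb of 18.0 kcal/mol to the saddle point. The barrier counts from a single arrangement and conformer of the partners, and a lower one is not ruled out. The step ends 11.0 kcal/mol above its start, and the final form faces a return barrier of 7.0 kcal/mol. That closes the walk through this one step, and the notes stop here. The remaining steps of the cycle were not computed.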